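A: On seeing `C[CH:1](O)C[CH:2]1C[O:8]1` go to `C[C:1]1(O)C[CH:2]1C[OH:8]`, the forecaster thought of a hydrogen handed over inside a very small ring. Reading the drawing: C1 carries a methyl group, a hydroxyl group and H1, and one methylene group links it to C2 of the epoxide.

B: And the changes themselves?

A: C1-H1 breaks and C2-O8 breaks. C2-C1 forms, which gives a three-membered carbon ring, and O8-H1 forms, which leaves a free hydroxymethyl arm. The reacting atoms make a ring of four atoms.

B: What did the forecaster make of that ring?

A: The forecaster reasoned that such a small cycle would be awkward in geometry and unfavourable electronically. It reasoned that the hydrogen would have to travel roughly in the plane of the changing bonds, and that the carbon ends could not line up for a backside attack at C2. The forecaster pictured a nascent alkoxide pulling H1 off C1 while C1 alkylates C2. In the forecaster's view the hydroxyl group on C1 would do next to nothing for carbanion character there, and the methyl group would count slightly against it. A very high barrier was expected on these grounds.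

B: And the place of the saddle point on the path?

A: The forecaster judged that a three-membered ring is traded for another and that the bonds lost and won would roughly balance. The forecaster concluded that a near-thermoneutral step with a high barrier should have its transition state midway. H1 was expected to sit about halfway between C1 and O8, with both of its bonds stretched.

B: Then the geometry. Where is H1 at the saddle point?

A: Starting from C1-H1 measuring 1.10 Å at the reactant end of the path, the optimised structure has C1-H1 measuring 1.19 Å at the transition state. The forecast of 1.35 Å for C1-H1 was 0.16 Å too long.

B: And on the oxygen side?

A: There the calculation finds O8-H1 measuring 1.63 Å, against O8-H1 measuring 0.97 Å at the product end of the path. For this contact, the blind forecast of 1.30 Å for O8-H1 at the transition state was 0.33 Å too short.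

B: What of the heavy atoms?

A: The saddle point shows C2-O8 measuring 2.28 Å and C2-C1 measuring 1.95 Å.

B: How far has each bond come in bond order? Say what the measure is.

A: A word on definitions: the bond orders are of Wiberg's kind, in the IAO basis and the charges are IAO charges, at B3LYP-D3(BJ)/def2-SVP. By that measure C2-O8 stands at 76% of its change in bond order at the transition state, while C2-C1 stands at 32% of its change in bond order. For the two bonds to H1, C1-H1 stands at 29% of its change in bond order and O8-H1 stands at 21% of its change in bond order.

B: And over all four?

A: The four forming and breaking bonds have made 40% of their change in bond order on average. On the position of the saddle point, the blind forecast that the transition state would be central does not hold: the transition state is early.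

B: Does the oxygen carry charge while H1 stays on carbon?

A: The computed charges include a charge of -0.41 e on O8 at the reactant end of the path and a charge of -0.66 e on O8 at the transition state.

B: Now the energies. On what footing?

A: The convention is this: what follows is electronic energy at M06-2X/def2-TZVP on geometries from B3LYP-D3(BJ)/def2-SVP in the gas phase wherever nothing else is named, with each barrier counted from the minimum at the reactant end of the path. Between the two ends the step has a -4.2 kcal/mol reaction energy in electronic energy between the minima at the two ends of the path at M06-2X/def2-TZVP//B3LYP-D3(BJ)/def2-SVP in the gas phase. At this level the step lies on the downhill side of the forecaster's near-thermoneutral guess.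

B: How high is the climb?

A: The four-atom ring costs a 77.2 kcal/mol barrier in electronic energy above the minimum at the reactant end of the path at M06-2X/def2-TZVP//B3LYP-D3(BJ)/def2-SVP in the gas phase. The blind forecast of 62.0 kcal/mol for the barrier in electronic energy above the minimum at the reactant end of the path at M06-2X/def2-TZVP//B3LYP-D3(BJ)/def2-SVP in the gas phase was 15.2 kcal/mol too low.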